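`CC(C)(C)/[C:8]([CH+][CH:2]=[CH2:5])=[CH:9]\C`

Take the bonds that have to be made and broken at C5, C2, C8 and C9, and read them off the reaction as drawn: `CC(C)(C)/[C:8]([CH+][CH:2]=[CH2:5])=[CH:9]\C>>CC(C)(C)[C:8]1=C[CH+:2][CH2:5][C@@H:9]1C`. The step drawn here, read from left to right, is a 4 pi electrocyclic ring closure of a pentadienyl cation.

Start on the left, with the cation. What do you have in front of you? An open chain of five carbons, with C5 at one end and C9 at the other. C5 is a methylene end, doubly bonded to C2. C2 bears one hydrogen and is joined to an unlabelled carbon, which carries one hydrogen and the formal positive charge. That carbon is joined to C8, and C8 is doubly bonded to C9.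

What sits at the reacting atoms? C8 bears a tert-butyl group, and C9 bears a methyl group and one hydrogen. C2 and C5 bear hydrogens alone.

Now, which bonds change? C5-C9 forms: it is the one new bond, and it joins the two ends of the chain. C5-C2 drops to a single bond. C8-C9 drops to a single bond. Does any link of the chain break? No, you keep all of them.

And what is new on the right? A five-membered carbon ring, closed by C5-C9. C5 is now a ring methylene, and C9 is a stereocentre as drawn, with its methyl group and one hydrogen. The drawn double bond now runs from C8 to the unlabelled carbon, and the formal positive charge stands on C2.

Gas phase, electronic energies, barriers from the reactant at its lowest located minimum; the geometries come from B3LYP-D3(BJ)/def2-SVP. -1.0 kcal/mol: by so much this step's barrier moves from M06-2X/def2-TZVP, 4.9 kcal/mol, to ωB97M-V/def2-TZVP, 3.9 kcal/mol. Eight of ten of the 87 steps of its class computed alike show a move between -1.7 kcal/mol and -0.7 kcal/mol, with a median of -1.2 kcal/mol: this step lies inside that span. What to allow for on a next step of this class computed alike: 0.5 kcal/mol around the barrier at M06-2X/def2-TZVP with the class's median added, as in eight of ten or more of these steps. This step's own sum, 3.7 kcal/mol, misses its barrier at ωB97M-V/def2-TZVP by 0.2 kcal/mol: within the allowance; taken as it is, the barrier at M06-2X/def2-TZVP misses that at ωB97M-V/def2-TZVP by 1.0 kcal/mol; this step is itself among the 87 steps counted.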